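You asked: when the bromine-bearing nitrile oxide meets the silyl alkene, which end joins which carbon, and how high is the barrier each way?

Let us start with the drawings and look only at what sits on the reacting atoms. One molecule is `Br[C:6]#[N+:9][O-:4]`. Here C6 carries the bromine and is bonded to N9, and N9 is bonded to O4. The other molecule is `C[Si](C)(C)/[CH:2]=[CH:7]/C`. In it C2 carries the trimethylsilyl group, C7 carries the methyl group, and a double bond joins C2 and C7.

The two ends of the first molecule that can bond are C6 and O4, and each can reach either alkene carbon. That gives a fork with two branches, and each branch makes two new bonds.

On the trimethylsilyl-bearing carbon at carbon path, `Br[C:6]#[N+:9][O-:4].C[Si](C)(C)/[CH:2]=[CH:7]/C>>C[Si](C)(C)[C@@H:2]1[C:6](Br)=[N:9][O:4][C@H:7]1C`, C6-C2 and O4-C7 form. Its product, `C[C@@H:7]1[O:4][N:9]=[C:6](Br)[C@H:2]1[Si](C)(C)C`, has C2 with its silyl group bonded to C6, and C7 with its methyl group bonded to O4.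

On the trimethylsilyl-bearing carbon at oxygen path, `Br[C:6]#[N+:9][O-:4].C[Si](C)(C)/[CH:2]=[CH:7]/C>>C[Si](C)(C)[C@H:2]1[O:4][N:9]=[C:6](Br)[C@@H:7]1C`, C6-C7 and O4-C2 form. Its product, `C[C@H:7]1[C:6](Br)=[N:9][O:4][C@@H:2]1[Si](C)(C)C`, has C2 bonded to O4 and C7 bonded to C6.

Either way a ring of five atoms closes, and C2-C7 drops to a single bond. C6-N9 is drawn triple in the open molecule and double in the ring.

Someone working from the structures alone would now weigh the two ends of each molecule. The forecaster reasoned that O4 would be the slim end and that C6, with its bromine, would be the occupied end. The forecaster expected that the trimethylsilyl group would go to the oxygen end, with the methyl group at the carbon end. The forecaster argued that silicon would leave C7 the richer site for the approach of C6, but was probably mistaken, as the richer carbon of such an alkene is usually the silyl-bearing one, here C2. It reasoned that the carbon-silicon bond would ease positive character on the carbon beta to it. The methyl group on C7 would by itself favour the place next to oxygen, but the forecaster judged that its pull would be outweighed. The forecaster expected that the trimethylsilyl-bearing carbon at oxygen path would have the lower barrier.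

For the energies, unless something else is named, an energy here is an electronic energy at ωB97M-V/def2-TZVP on geometries from B3LYP-D3(BJ)/def2-SVP in the gas phase and a barrier is counted from the separated molecules. As to the barriers of the two paths, the blind forecast that the trimethylsilyl-bearing carbon at oxygen path would have the lower barrier does not hold: the barrier in electronic energy above the separated molecules at ωB97M-V/def2-TZVP//B3LYP-D3(BJ)/def2-SVP in the gas phase on the trimethylsilyl-bearing carbon at oxygen path, 8.9 kcal/mol, and that on the trimethylsilyl-bearing carbon at carbon path, 8.9 kcal/mol, are about the same.

Now let us walk up to each saddle point and look at the bonds being made. At each transition state the reacting atoms form a ring of five atoms. By bond order is meant the Wiberg bond order in the IAO basis, at B3LYP-D3(BJ)/def2-SVP.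

Take the path that joins C6 to C2: C6-C2 has made 24% of its change in bond order at the transition state of the trimethylsilyl-bearing carbon at carbon path, and O4-C7 has made 19% of its change in bond order. Now take the path that joins C6 to C7: C6-C7 has made 25% of its change in bond order at the transition state of the trimethylsilyl-bearing carbon at oxygen path, and O4-C2 has made 19% of its change in bond order.

Set these two structures beside each other and the two paths are about the same in the mean share of their change in bond order that the two forming bonds have made and the synchronicity, all at the transition state. As for the place of the saddle point along the way, the transition state is early in both paths.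

With both transition states measured from the same separated molecules, the barrier in electronic energy above the separated molecules at ωB97M-V/def2-TZVP//B3LYP-D3(BJ)/def2-SVP in the gas phase of the trimethylsilyl-bearing carbon at carbon path and that of the trimethylsilyl-bearing carbon at oxygen path lie 0.0 kcal/mol apart, which counts as about the same. The trimethylsilyl-bearing carbon at oxygen path and the trimethylsilyl-bearing carbon at carbon path lie too close to name a winner.

The two rings at the far end of the fork are different molecules, so it is worth asking about them too. For those two products, the reaction energy in electronic energy between the separate, relaxed molecules of the two sides at ωB97M-V/def2-TZVP//B3LYP-D3(BJ)/def2-SVP in the gas phase on the trimethylsilyl-bearing carbon at carbon path, -60.7 kcal/mol, is lower than that on the trimethylsilyl-bearing carbon at oxygen path, -56.1 kcal/mol.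

One last look at the barriers, this time with the method that supplied the geometries: the barrier in electronic energy above the separated molecules at B3LYP-D3(BJ)/def2-SVP in the gas phase on the trimethylsilyl-bearing carbon at oxygen path, 3.2 kcal/mol, and that on the trimethylsilyl-bearing carbon at carbon path, 3.1 kcal/mol, are about the same.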